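How far along its path does the saddle point lie when this sultine gives up its sulfur dioxide, and does this step go with its class?

Let us start at the reactant end of the path, where every bond is still as drawn. The labels on the atoms are those of the reaction `C[C:8]1=[C:4](c2c(F)c(F)c(F)c(F)c2F)[CH2:9][O:1][S@@:6](=O)[CH2:3]1>>C[C:8]([C:4](c1c(F)c(F)c(F)c(F)c1F)=[CH2:9])=[CH2:3].O=[S:6]=[O:1]`. As drawn, from left to right, this step is a retro-hetero-Diels-Alder loss of sulfur dioxide from a sultine to a diene.

Take the reactant and walk round its six-membered ring, atom by atom. C3 is a methylene carbon, bonded to S6 and to C8. C8 carries a methyl group and is joined to C4 by the one carbon-carbon double bond of the ring. C4 carries a pentafluorophenyl group, so a ring carbon with fluorine on it stands on either side of the point of attachment. C4 is also bonded to C9, another methylene carbon. C9 is bonded to O1, and O1 is bonded to S6, which brings the walk back to C3. S6 sits between O1 and C3 and carries one further oxygen through a double bond, and the drawing gives it a defined configuration.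

Now go across to the product side. Two bonds break: C3-S6 and C9-O1. Each of the two methylene carbons gives up its link to the sulfur-oxygen part of the ring. No bond forms between atoms that were apart in the reactant; the remaining changes are changes of order between atoms already joined. C3-C8 rises to a double bond. C4-C9 rises to a double bond. C8-C4 drops to a single bond. O1-S6 rises to a double bond.

The carbon fragment leaves as the diene `[CH2:3]=[C:8](C)[C:4](=[CH2:9])c1c(F)c(F)c(F)c(F)c1F`. Its two terminal carbons, C3 and C9, are bare methylene ends. Its two inner carbons bear the substituents: the methyl group stays on C8 and the pentafluorophenyl group stays on C4. The other fragment is `O=[S:6]=[O:1]`, made of S6, O1 and the oxygen that was already double-bonded to S6. The configuration drawn at S6 has no counterpart in this product.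

C3, C8, C4, C9, O1 and S6 are the reacting atoms. At the saddle point they form a ring of six atoms, and the shape is exo.

How far a bond has come means the share that it has made of its change in Wiberg bond order between the path's two ends; energies are electronic, at B3LYP-D3(BJ)/def2-SVP, in the gas phase, counted from the minimum at the reactant end of the path. The barrier comes to 20.5 kcal/mol, the reaction energy to +8.0 kcal/mol. At the saddle point C3-S6 measures 2.32 Å (bond order 0.40) and C9-O1 measures 1.97 Å (bond order 0.39). 56%: so far, on the mean, the two breaking bonds have come at the saddle point; over 276 steps of the class, computed alike, the median is 55%, and the middle eight tenths run from 53% to 57%: this step lies at the upper edge of that span, within a point of its end. Of these steps the half with a reaction energy of +7.3 kcal/mol or under has its saddle points at a median of 54%, the other half at 56%: in this class the bonds have come less far at the saddle points of the less uphill steps; this step is of the more uphill half. Three classes computed alike, in the order of their median reaction energies, each with that median and with the median of how far the bonds have come at its saddle points: 101 steps of the kind a gas-phase shift of a hydrogen from oxygen to silicon within the Lewis adduct of a silylene with a single water or alcohol molecule, the second half of the insertion into the O-H bond: -55.2 kcal/mol, 60%; 97 steps of the kind a [2,3]-sigmatropic rearrangement of an allylic sulfoxide or selenoxide (the Mislow-Evans type): -10.3 kcal/mol, 45%; this step's own class, 276 steps: +7.3 kcal/mol, 55%. A next step of this step's class has 2 points to allow for around the class's median: eight of ten or more of its steps keep within that; less far the less uphill that next step is. At the more reliable ωB97M-V/def2-TZVP the median reaction energy for the [2,3]-sigmatropic rearrangement of an allylic sulfoxide or selenoxide would be about -1 kcal/mol in place of -10.3 kcal/mol. In solution an allylic sulfoxide is as a rule more stable than its sulfenate, so that rearrangement usually runs slightly uphill.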